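We start where the forecaster started, at the board, with the structures and nothing else: `Fc1ccc([C:8]#[N+:7][CH2-:5])cc1.C[C:6]#[C:9]C=O>>C[C:6]1=[C:9](C=O)[CH2:5][N:7]=[C:8]1c1ccc(F)cc1`. The forecaster thought first about C8, and it pictured that carbon as a carbene-like centre with a lone pair and an empty orbital. The step drawn here, read from left to right, is a 1,3-dipolar cycloaddition of a nitrile ylide to an alkyne. Partner A is `[CH2-:5][N+:7]#[C:8]c1ccc(F)cc1`, which bears C5, N7 and C8, and partner B is `C[C:6]#[C:9]C=O`, which bears C6 and C9.

Let us take our time with the drawing before anyone reasons further. In partner A, C5 is a methylene end bonded to N7, and C8 carries the fluorophenyl ring. In partner B, C6 carries the methyl group and C9 carries the aldehyde group. Two new bonds are drawn, C8-C6 and C5-C9. The product is drawn with a ring of five atoms. Walking around that ring, we see C5 as a methylene between N7 and C9, the methyl group still on C6, the aldehyde group still on C9, and the fluorophenyl ring still on C8.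

Now we go back to the forecaster's line of thought. The forecaster reasoned that partner A should be a high-lying, electron-rich dipole and partner B an electron-poor alkyne. From that pairing it expected a small gap between the filled orbital of partner A and the empty orbital of partner B, and it expected a low barrier. The forecaster argued that the aldehyde group should make C6 the most electrophilic site. It expected C8 to pair with C6. It also expected C8-C6 to be the tight contact at the transition state, while C5-C9 would stay long. The forecaster judged that making two carbon-carbon bonds should release a great deal of energy, and it concluded that the transition state should be early.

With that on the board, we turn to the calculation and take one question at a time. For every height we write up from here on, unless something else is named, an energy here is an electronic energy at ωB97M-V/def2-TZVP on geometries from B3LYP-D3(BJ)/def2-SVP in the gas phase and a barrier is counted from the complex of the two partners. We begin with the frontier orbitals. Partner A has the HOMO of partner A at -5.5 eV at B3LYP-D3(BJ)/def2-SVP and the LUMO of partner A at -1.6 eV at B3LYP-D3(BJ)/def2-SVP. Partner B has the HOMO of partner B at -7.4 eV at B3LYP-D3(BJ)/def2-SVP and the LUMO of partner B at -1.8 eV at B3LYP-D3(BJ)/def2-SVP. Pairing these across the two molecules, the gap from the HOMO of partner A to the LUMO of partner B at B3LYP-D3(BJ)/def2-SVP, 3.7 eV, is smaller than the gap from the HOMO of partner B to the LUMO of partner A at B3LYP-D3(BJ)/def2-SVP, 5.8 eV.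

How high is the climb from the complex to the saddle point? With the saddle point and the minima on both sides kept as optimised at B3LYP-D3(BJ)/def2-SVP, the barrier in electronic energy above the complex of the two partners in the gas phase comes to 9.0 kcal/mol at B3LYP-D3(BJ)/def2-SVP, 9.1 kcal/mol at M06-2X/6-31G(d), 11.4 kcal/mol at ωB97X-D/def2-SVP, 10.7 kcal/mol at ωB97X-D/def2-TZVP and 10.2 kcal/mol at ωB97M-V/def2-TZVP. The blind forecast of 9.0 kcal/mol for the barrier in electronic energy above the complex of the two partners at ωB97M-V/def2-TZVP//B3LYP-D3(BJ)/def2-SVP in the gas phase turned out 1.2 kcal/mol too low, which counts as a hit. What lies on the far side of the saddle point? The path has a single stage. At its end we write down a reaction energy that comes to -90.2 kcal/mol between the minima at the two ends of the path, in electronic energy at ωB97M-V/def2-TZVP//B3LYP-D3(BJ)/def2-SVP in the gas phase.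

Now we look at the saddle point itself, one new contact at a time. The optimised structure has C8-C6 at 2.30 Å at the transition state. The forecast of 2.25 Å for C8-C6 turned out 0.05 Å too short, which counts as a hit. The second contact in that structure is C5-C9 at 2.68 Å. The forecast of 2.75 Å for C5-C9 turned out 0.07 Å too long, which counts as a hit. For scale, we write beside them C8-C6 at 1.49 Å at the product end of the path and C5-C9 at 1.50 Å.

For what comes next, the charges are IAO charges and the bond orders are of Wiberg's kind, in the IAO basis, at B3LYP-D3(BJ)/def2-SVP. How much charge has crossed between the two molecules at the saddle point? Partner A has given up 0.22 e of charge at the transition state, and partner B has taken up 0.22 e of charge at the transition state. On the two ends of partner A, we start with C8, where the calculation has -0.11 e on C8 at the reactant end of the path and 0.04 e on C8 at the transition state. At the methylene end we find -0.27 e on C5 at the reactant end of the path and -0.21 e on C5 at the transition state.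

What price do the two molecules pay in shape to reach this geometry? The electronic distortion energy of partner A at B3LYP-D3(BJ)/def2-SVP in the gas phase, 7.6 kcal/mol, and that of partner B, 7.6 kcal/mol, are about the same. Against that cost stands an electronic interaction energy of -15.1 kcal/mol between the two distorted partners at the transition state at B3LYP-D3(BJ)/def2-SVP in the gas phase.

One question remains on the board: how far have the bonds come? The new contacts carry a bond order of 0.26 for C8-C6 at the transition state and a bond order of 0.12 for C5-C9. Inside the two partners, the same structure has a bond order of 2.47 for C6-C9 and a bond order of 1.54 for C5-N7. C8-C6 has covered 25% of the way to its product bond order, and C5-C9 has covered 12% of the way to its product bond order. On average the two forming bonds stand at 18% of their change in bond order. The blind forecast that the transition state would be early holds: the transition state is early.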